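Both paths start from the same pair of molecules, `C/[N+:9]([CH2-:1])=[CH:5]\C` and `C[C:4]#[C:6]CO`. The former holds a three-atom unit: a methylene end, C1, is bonded to N9, and N9 is double-bonded to C5. N9 carries a methyl group and the formal plus charge, C1 carries the formal minus charge, and C5 bears a methyl group of its own. In the latter, a triple bond joins C4 and C6. A methyl group stands on C4, and a hydroxymethyl group stands on C6. Both paths join C1 and C5, the two ends of the three-atom unit, to the two carbons of the triple bond. Both products contain a ring of five atoms made up of N9, C1, C5, C4 and C6. In each of them N9 carries no formal charge, C5-N9 drops to a single bond, and the triple bond is drawn as a ring double bond.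

The fork lies in which carbon of the triple bond goes to which end. Path 2 is drawn as `C/[N+:9]([CH2-:1])=[CH:5]\C.C[C:4]#[C:6]CO>>C[N:9]1[CH2:1][C:4](C)=[C:6](CO)[C@H:5]1C`. On this path C5-C6 forms and C1-C4 forms, and the product is `C[C:4]1=[C:6](CO)[C@@H:5](C)[N:9](C)[CH2:1]1`, with the hydroxymethyl-bearing carbon bonded to C5. Path 1 is drawn as `C/[N+:9]([CH2-:1])=[CH:5]\C.C[C:4]#[C:6]CO>>C[N:9]1[CH2:1][C:6](CO)=[C:4](C)[C@H:5]1C`. On this path C5-C4 forms and C1-C6 forms, and the product is `C[C:4]1=[C:6](CO)[CH2:1][N:9](C)[C@@H:5]1C`, with the hydroxymethyl-bearing carbon bonded to C1. Each path makes two new carbon-carbon bonds, and the two products differ in which ring neighbour each carbon of the double bond has.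

How far have the new bonds of path 2 come at its transition state? The reacting atoms there form a ring of five atoms, and the optimised structure has 2.60 Å for C5-C6 and 2.53 Å for C1-C4 at the transition state of path 2. Progress along each bond needs a scale of its own, and here bond orders are Wiberg bond orders in the IAO basis, at B3LYP-D3(BJ)/def2-SVP. On that scale, C5-C6 has covered 15% of the way to its product bond order at the transition state of path 2, and C1-C4 has covered 17% of the way to its product bond order.

What does path 1 look like at the corresponding point? Its reacting atoms also form a ring of five atoms, and the computed structure shows 2.59 Å for C5-C4 and 2.53 Å for C1-C6 at the transition state of path 1. In terms of bond order, C5-C4 has covered 16% of the way to its product bond order, and C1-C6 has covered 16% of the way to its product bond order.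

What barrier does each path have? Here the level is ωB97M-V/def2-TZVP//B3LYP-D3(BJ)/def2-SVP in the gas phase, energies are told in electronic energy and a barrier is measured from the separated molecules, save where something else is named. Side by side, the barrier in electronic energy above the separated molecules at ωB97M-V/def2-TZVP//B3LYP-D3(BJ)/def2-SVP in the gas phase on path 1, -1.8 kcal/mol, and that on path 2, -1.6 kcal/mol, are about the same.

How wide is the gap between the two paths? The barrier in electronic energy above the separated molecules at ωB97M-V/def2-TZVP//B3LYP-D3(BJ)/def2-SVP in the gas phase of path 2 and that of path 1 lie 0.2 kcal/mol apart, which counts as about the same. As for a verdict, path 1 and path 2 lie too close to name a winner.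

Within each transition state, which new bond stands at the shorter distance? Each path ties C1 and C5 to the triple bond, and the two distances can be read against each other. C5-C6 at the transition state of path 2, 2.60 Å, is longer than C1-C4, 2.53 Å. C1-C6 at the transition state of path 1, 2.53 Å, is shorter than C5-C4, 2.59 Å.

Do the bond orders separate the two new bonds of a path? C1-C4 and C5-C6 are about equally far along at the transition state of path 2, and at the transition state of path 1, C1-C6 and C5-C4 are about equally far along.

Where do these transition states stand on the way from the separated pair to the ring? The transition state is early in both paths.

What of the two products? Each holds the same ring atoms and the same groups, placed differently around the double bond. The reaction energy in electronic energy between the separate, relaxed molecules of the two sides at ωB97M-V/def2-TZVP//B3LYP-D3(BJ)/def2-SVP in the gas phase on path 1, -91.6 kcal/mol, and that on path 2, -91.6 kcal/mol, are about the same.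

Last comes the comparison with the method that gave the geometries, where the barrier in electronic energy above the separated molecules at B3LYP-D3(BJ)/def2-SVP in the gas phase on path 1, -3.8 kcal/mol, and that on path 2, -3.6 kcal/mol, are about the same.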